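What sits on the reacting atoms? The reaction as drawn is `COC[C@H]1[C@H](C(=O)OC)[C@H:9]2[CH:7]=[N:6][C@@H:4]1[N:5]=[N:8]2>>COC[C@H]1[C@H](C(=O)OC)[CH:9]=[CH:7][N:6]=[CH:4]1.[N:8]#[N:5]`. C9 and C4 are the two bridgeheads, and each is bonded to one atom of the nitrogen-nitrogen bridge: N8 on C9 and N5 on C4. C7 stands next to C9 and N6 next to C4, and these two atoms share a carbon-nitrogen double bond. The ring carbon beside C9 bears the ester group, and the ring carbon beside C4 bears the methoxymethyl group. Which bonds have to change? C9-N8 and N5-C4 break. C9-C7 and C4-N6 rise to double bonds, N6-C7 drops to a single bond, and N8-N5 leaves as the triple bond of dinitrogen.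

As drawn, from left to right, this step is a retro-Diels-Alder loss of dinitrogen from the bicyclic adduct of an azine and an alkene.

What could be argued before any energy is known? The forecaster reasoned that six electrons would move in a cycle, in a way allowed by symmetry. The forecaster reasoned that the pi system forming at C9 and C4 would be conjugated with the existing carbon-nitrogen double bond, and that this should ease the barrier. The forecaster judged that the bicyclic framework and the stability of dinitrogen should carry the step strongly downhill.

What must be fixed before a number means anything? What follows is electronic energy at ωB97M-V/def2-TZVP on geometries from B3LYP-D3(BJ)/def2-SVP in the gas phase wherever nothing else is named, with each barrier counted from the reactant at its lowest located minimum. How high, then, is the saddle point? The calculation finds a 10.5 kcal/mol barrier in electronic energy above the reactant at its lowest located minimum at ωB97M-V/def2-TZVP//B3LYP-D3(BJ)/def2-SVP in the gas phase. The blind forecast of 20.0 kcal/mol for the barrier in electronic energy above the reactant at its lowest located minimum at ωB97M-V/def2-TZVP//B3LYP-D3(BJ)/def2-SVP in the gas phase came out 9.5 kcal/mol too high.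

Is that the only figure worth quoting? Zero-point energy comes next, and with it the calculation has an 8.6 kcal/mol barrier in electronic energy with zero-point energy above the reactant at its lowest located minimum at ωB97M-V/def2-TZVP//B3LYP-D3(BJ)/def2-SVP in the gas phase. The enthalpy of activation is the enthalpy difference between the saddle point and the reactant, with thermal energy and the pressure-volume term included. Here the climb comes out as an 8.9 kcal/mol barrier in enthalpy above the reactant at its lowest located minimum at ωB97M-V/def2-TZVP//B3LYP-D3(BJ)/def2-SVP in the gas phase. And free energy? The computed value is an 8.4 kcal/mol barrier in free energy (harmonic, 1 atm) above the reactant at its lowest located minimum at ωB97M-V/def2-TZVP//B3LYP-D3(BJ)/def2-SVP in the gas phase. Going from electronic energy to free energy (harmonic, 1 atm) at B3LYP-D3(BJ)/def2-SVP in the gas phase lowers the barrier, counted from the reactant at its lowest located minimum, by 2.1 kcal/mol. What of the low modes? Their treatment yields an 8.4 kcal/mol barrier in free energy (low modes after Grimme, 1 atm) above the reactant at its lowest located minimum at ωB97M-V/def2-TZVP//B3LYP-D3(BJ)/def2-SVP in the gas phase. And the standard state? Two figures answer that, an 8.4 kcal/mol barrier in free energy (harmonic, 1 M) above the reactant at its lowest located minimum at ωB97M-V/def2-TZVP//B3LYP-D3(BJ)/def2-SVP in the gas phase and an 8.4 kcal/mol barrier in free energy (low modes after Grimme, 1 M) above the reactant at its lowest located minimum at ωB97M-V/def2-TZVP//B3LYP-D3(BJ)/def2-SVP in the gas phase.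

From where is the count made? The minimum at the reactant end of the path is a starting point of its own. Counted from there, the climb is a 10.5 kcal/mol barrier in electronic energy above the minimum at the reactant end of the path at ωB97M-V/def2-TZVP//B3LYP-D3(BJ)/def2-SVP in the gas phase.

Where does the step lead? The path ends with a reaction energy of -35.2 kcal/mol in electronic energy between the minima at the two ends of the path at ωB97M-V/def2-TZVP//B3LYP-D3(BJ)/def2-SVP in the gas phase. The geometry method gives a reaction energy of -33.4 kcal/mol in electronic energy between the minima at the two ends of the path at B3LYP-D3(BJ)/def2-SVP in the gas phase. The products show a reaction energy of -34.5 kcal/mol in electronic energy between the separate, relaxed molecules of the two sides at ωB97M-V/def2-TZVP//B3LYP-D3(BJ)/def2-SVP in the gas phase. The blind forecast of -55.0 kcal/mol for the reaction energy in electronic energy between the separate, relaxed molecules of the two sides at ωB97M-V/def2-TZVP//B3LYP-D3(BJ)/def2-SVP in the gas phase came out 20.5 kcal/mol too low.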